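`N(/c1ccc(/N=N/c2c(on[c:2]2[O-:7])N)cc1)=N\c1ccccc1.[CH3:8][Cl:4]`

O7-C8 and C8-Cl4 are the bonds at stake in `N(/c1ccc(/N=N/c2c(on[c:2]2[O-:7])N)cc1)=N\c1ccccc1.[CH3:8][Cl:4]>>c1c(cccc1)/N=N/c1ccc(/N=N/c2c(N)on[c:2]2[O:7][CH3:8])cc1.[Cl-:4]`. O7-C8 forms and C8-Cl4 breaks: O7, the negatively charged oxygen on the ring carbon C2, takes up the methyl carbon C8, and Cl4 leaves as chloride. As drawn, the amino group on the five-membered ring and the two nitrogen-nitrogen double bonds appear unchanged on both sides. The step is a halide displacement at carbon by an aryloxide.

How high is the saddle point between these two sides? Which kind of energy does that height refer to, and from where is it counted? One saddle point can carry several correct numbers.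

Any height needs a convention, and for this text, barriers count from the isolated molecules, as gas-phase electronic energy, if nothing else is said. Both energies and geometries stem from OrbMol v2 (a neural network potential). The calculation gives the saddle point a barrier of 7.1 kcal/mol, in electronic energy, above the separated molecules. The path started from one initial conformer.

What becomes of this number when the bare electronic energy gives way to free energy? The free energy used here treats the low modes after Grimme: each vibration's entropy lies between that of a harmonic oscillator and that of a free rotor, the softer the vibration the closer to the rotor, while zero-point energy and enthalpy stay harmonic. Free energy (low modes after Grimme, 298 K, 1 atm) in place of electronic energy lifts the barrier counted from the isolated molecules by 12.5 kcal/mol. The saddle point now carries a barrier of 19.6 kcal/mol, in free energy, above the isolated molecules.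

From where is the height counted? The substrate and the chloromethane can be taken apart from each other, or as one pair held together in a minimum of its own. The second count gives a barrier of 16.9 kcal/mol, in electronic energy, above the two partners' complex. Counting from the two partners' complex instead of the separated molecules puts 9.8 kcal/mol on the electronic barrier. Its free-energy counterpart is a barrier of 18.7 kcal/mol, in free energy, above the partners' complex. The potential was trained to match ωB97M-V with def2-TZVPD.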